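Question: for the step `C[N+:5](=[CH2:6])[N-:8]C(=O)C(F)(F)F.COC(=O)OC[C:9]#[CH:1]>>COC(=O)OC[C:9]1=[CH:1][N:8](C(=O)C(F)(F)F)[N:5](C)[CH2:6]1`, how high is the barrier and what does the transition state look like?

The forecaster saw the structures, the bonds that change, the level and the medium; it saw no number of the calculation. As drawn, from left to right, this step is a 1,3-dipolar cycloaddition of an azomethine imine to an alkyne. Partner A is `[CH2:6]=[N+:5](C)[N-:8]C(=O)C(F)(F)F`, which bears N5, C6 and N8, and partner B is `[CH:1]#[C:9]COC(=O)OC`, which bears C1 and C9.

The structures can be read directly. In partner A, N5 bears a methyl group and stands between C6, a methylene end, and N8, which bears the trifluoroacetyl group. In partner B, C1 is the terminal carbon of the triple bond, and C9 bears the methylene group that leads to the methyl carbonate. The new bonds are C6-C9 and N8-C1. C6-N5 drops to a single bond, and C9-C1, a triple bond on the left, is drawn as a double bond on the right. The drawn product carries a five-membered ring.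

The forecaster reasoned that the trifluoroacetyl group would make N8 less nucleophilic and slow the reaction somewhat. It judged that partner B would be neither strongly activated nor deactivated by its carbonate-bearing methylene. The forecaster expected a moderate frontier orbital match. It expected the loss of linearity at the triple bond to add to the cost. The barrier should then lie slightly above that of an unsubstituted dipole.

For the geometry, the forecaster reasoned that C6 would be the electrophilic end of the dipole and would pair with C9. It thought that carbon-carbon bonding would run ahead. It reasoned that N8 would lag with its lone pair tied up by the acyl group. The forecaster expected unequal forming bonds, with C6-C9 the shorter and N8-C1 the longer. It pictured both bonds still long and the triple bond already bent, and it concluded that the transition state would be central.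

Now the calculation. The level is ωB97M-V/def2-TZVP//B3LYP-D3(BJ)/def2-SVP in the gas phase, the energies are given in electronic energy and a barrier is counted from the separated molecules, unless something else is named. How high is the climb? Two values answer this. One is a 3.4 kcal/mol barrier above the separated molecules, in electronic energy at B3LYP-D3(BJ)/def2-SVP in the gas phase. The other is a 10.2 kcal/mol barrier above the separated molecules, in electronic energy at ωB97M-V/def2-TZVP//B3LYP-D3(BJ)/def2-SVP in the gas phase. The blind forecast of 19.0 kcal/mol for the barrier in electronic energy above the separated molecules at ωB97M-V/def2-TZVP//B3LYP-D3(BJ)/def2-SVP in the gas phase lies 8.8 kcal/mol over the calculated value. Over the whole step the calculation arrives at a reaction energy that comes to -61.2 kcal/mol between the separate, relaxed molecules of the two sides, in electronic energy at ωB97M-V/def2-TZVP//B3LYP-D3(BJ)/def2-SVP in the gas phase.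

Next comes the geometry of the top of the climb. The saddle point has a single imaginary frequency of 351i cm-1, and the path has a single stage. The two forming bonds can be taken one at a time. The optimised structure has C6-C9 measuring 2.19 Å at the transition state. The forecast of 2.20 Å for C6-C9 is 0.01 Å longer than the calculated value and counts as a hit. The other forming bond appears as N8-C1 measuring 2.29 Å. The forecast of 2.45 Å for N8-C1 is 0.16 Å longer than the calculated value. The finished ring has C6-C9 measuring 1.51 Å at the product end of the path and N8-C1 measuring 1.40 Å.

What do the partners bring to this geometry? For their frontier orbitals, the gap from the HOMO of partner A to the LUMO of partner B at B3LYP-D3(BJ)/def2-SVP, 7.0 eV, is larger than the gap from the HOMO of partner B to the LUMO of partner A at B3LYP-D3(BJ)/def2-SVP, 5.3 eV. Each partner must also be bent into shape, and here the electronic distortion energy of partner B at B3LYP-D3(BJ)/def2-SVP in the gas phase, 10.3 kcal/mol, is smaller than that of partner A, 13.9 kcal/mol. The pair at that point shows an electronic interaction energy of -20.9 kcal/mol between the two distorted partners at the transition state at B3LYP-D3(BJ)/def2-SVP in the gas phase.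

The last question is how far the bonds have come. By bond order is meant the Wiberg bond order in the IAO basis, by charge the IAO charge, at B3LYP-D3(BJ)/def2-SVP. The forming bonds stand with C6-C9 with a bond order of 0.32 at the transition state and N8-C1 with a bond order of 0.25. The two other bonds that change appear as C6-N5 with a bond order of 1.44 and C9-C1 with a bond order of 2.52. Measured on the way from one end of the path to the other, C6-C9 has made 32% of its change in bond order, and N8-C1 has made 23% of its change in bond order. On average the two forming bonds stand at 27% of their change in bond order, with a synchronicity of 0.83 at the transition state. The blind forecast that the transition state would be central does not hold: this is an early transition state.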